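`C[C@@:5]1(C(F)(F)F)[CH2:8][C:2](=O)[O:1]1>>C[C:5](C(F)(F)F)=[CH2:8].O=[C:2]=[O:1]`

`CCC[C@@:5]1(C)[CH2:8][C:2](=O)[O:1]1>>CCC[C:5](C)=[CH2:8].O=[C:2]=[O:1]`

The two reactions shown share their class: either one, taken from left to right as drawn, is a loss of carbon dioxide from a beta-lactone ([2+2] cycloreversion to an alkene).

The single change between the two structures is the group on C5: a trifluoromethyl group in the trifluoromethyl member, a propyl group in the propyl member. On the left-hand side of each reaction stands one molecule, built on a four-membered ring in which O1 is joined to C2 and C5, and C8 is joined to C2 and C5. C2 also carries a doubly bonded oxygen outside the ring. On the right-hand side stand two molecules, an alkene and carbon dioxide. In both reactions C8-C2 and C5-O1 break, which opens the ring into these two pieces. C8-C5 rises to a double bond, with C8 as the methylene end of the alkene. O1-C2 rises to a double bond, which gives C2 its two doubly bonded oxygens. The changed group sits on C5, an atom whose bonds change, on both sides: on a ring carbon at the left, on an alkene carbon at the right. It is next to C8 and O1 on the left-hand side and next to C8 on the right-hand side. Carbon dioxide carries no part of it. In the propyl member, one chain carbon is bonded to C5 and the other two lie further off.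

The four numbers rest on the structures optimised in the gas phase; lower means more negative or less positive, and a lower member is named only where the two differ by more than 1.0 kcal/mol; only the medium changes; the reaction energies stay electronic and at B3LYP-D3(BJ)/def2-SVP; a reaction energy is, for both members, the difference between the separate, relaxed molecules of the two sides, left-hand side subtracted from right-hand side.

The reaction energies in the gas phase are -8.8 kcal/mol (the trifluoromethyl member) and -6.1 kcal/mol (the propyl member): a difference of 2.7 kcal/mol, and the trifluoromethyl member lies lower.

In a conductor-like polarizable continuum model of acetonitrile the trifluoromethyl member shows a reaction energy of -6.2 kcal/mol, the propyl member one of -2.6 kcal/mol, so that the trifluoromethyl member lies 3.6 kcal/mol lower.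

The difference, the propyl member's reaction energy less the trifluoromethyl member's, is itself a reaction energy: that of a formal exchange, the propyl member's reaction run forwards and the trifluoromethyl member's run backwards.

Putting the conductor-like model of acetonitrile in place of the gas phase shifts the trifluoromethyl member's reaction energy by +2.6 kcal/mol and the propyl member's by +3.5 kcal/mol; the difference reads +2.7 kcal/mol in the gas phase and +3.6 kcal/mol in the conductor-like model of acetonitrile and so changes by 0.9 kcal/mol.

Within the class (196 counted pairs from 106 reactions), a reaction energy shifts by 2.7 kcal/mol in the median, a difference by 0.6 kcal/mol (sizes only); eight in ten differences change by 1.0 kcal/mol at most; of 140 pairs with a lower member in the gas phase, that member is still the lower in the conductor-like model of acetonitrile in 120, the other one in none, and the call is too close in 20; this pair is part of that count.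

In the case of one more pair from this class, estimate the difference in the conductor-like model of acetonitrile by the one in the gas phase; eight times out of ten the two lie within 1.0 kcal/mol; the lower member stays the lower in 120 of 140 pairs that can be ranked; the 0.6 kcal/mol of a difference compares with 2.7 kcal/mol for a reaction energy on its own: at least double; agreement between the two settings is counted; the accuracy of the continuum model is a separate matter.

Held against that rule, this pair's difference changes by 0.9 kcal/mol, within the rule's 1.0 kcal/mol; the trifluoromethyl member stays the lower member, in the gas phase and in the conductor-like model of acetonitrile.

How often such an estimate holds was counted on some computed cases of the class; for further cases it may hold less often.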